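Look at the drawing first, class: `C[C:11]1=[CH:10][CH2:9][CH:2]=[C:8](c2cc(F)cc(F)c2)[CH2:6]1>>C[c:11]1[cH:10][cH:9][cH:2][c:8](-c2cc(F)cc(F)c2)[cH:6]1.[H][H]`. What sits on the reacting atoms? C6 and C9 are the two ring carbons that carry two hydrogens each. C6 stands between C8, which bears a difluorophenyl ring, and C11, which bears the methyl group. C9 stands between C2 and C10, and those two ring carbons carry one hydrogen each and no substituent. And which bonds must change? H9-C9 and C6-H6 break, and H9-H6 forms. On the right you see an arene with the same two groups, beside a molecule of dihydrogen. As drawn, from left to right, this step is a loss of dihydrogen from a cyclohexa-1,4-diene to an arene.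

The saddle point and the minima on both sides were optimised at B3LYP-D3(BJ)/def2-SVP, and every other level you meet here is a single point on those geometries. So what is open? How high is the barrier at each level, and how far does each number stand from the one at the geometry's own level? What follows is electronic energy at B3LYP-D3(BJ)/def2-SVP in the gas phase wherever nothing else is named, with each barrier counted from the reactant at its lowest located minimum. On that footing, the step has a barrier of 46.5 kcal/mol in electronic energy above the reactant at its lowest located minimum at B3LYP-D3(BJ)/def2-SVP in the gas phase.

Now take the single points one functional at a time, each with its basis sets in turn. The opening single point gives a barrier of 52.2 kcal/mol in electronic energy above the reactant at its lowest located minimum at M06-2X/6-31G(d)//B3LYP-D3(BJ)/def2-SVP in the gas phase. Its partner with the other basis set gives a barrier of 51.1 kcal/mol in electronic energy above the reactant at its lowest located minimum at M06-2X/def2-TZVP//B3LYP-D3(BJ)/def2-SVP in the gas phase. The next functional starts with a barrier of 51.3 kcal/mol in electronic energy above the reactant at its lowest located minimum at ωB97X-D/def2-SVP//B3LYP-D3(BJ)/def2-SVP in the gas phase. With its second basis set, the calculation arrives at a barrier of 51.5 kcal/mol in electronic energy above the reactant at its lowest located minimum at ωB97X-D/def2-TZVP//B3LYP-D3(BJ)/def2-SVP in the gas phase. The final single point yields a barrier of 50.0 kcal/mol in electronic energy above the reactant at its lowest located minimum at ωB97M-V/def2-TZVP//B3LYP-D3(BJ)/def2-SVP in the gas phase.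

What about the two sides of the equation? Now the reaction energies, in the same sequence. You start from a reaction energy in electronic energy between the separate, relaxed molecules of the two sides at B3LYP-D3(BJ)/def2-SVP in the gas phase that comes to -0.1 kcal/mol. Next stands a reaction energy in electronic energy between the separate, relaxed molecules of the two sides at M06-2X/6-31G(d)//B3LYP-D3(BJ)/def2-SVP in the gas phase that comes to 2.7 kcal/mol. Its partner is a reaction energy in electronic energy between the separate, relaxed molecules of the two sides at M06-2X/def2-TZVP//B3LYP-D3(BJ)/def2-SVP in the gas phase that comes to 0.9 kcal/mol. The next functional contributes a reaction energy in electronic energy between the separate, relaxed molecules of the two sides at ωB97X-D/def2-SVP//B3LYP-D3(BJ)/def2-SVP in the gas phase that comes to 4.3 kcal/mol. Beside it you have a reaction energy in electronic energy between the separate, relaxed molecules of the two sides at ωB97X-D/def2-TZVP//B3LYP-D3(BJ)/def2-SVP in the gas phase that comes to 2.6 kcal/mol. The series closes with a reaction energy in electronic energy between the separate, relaxed molecules of the two sides at ωB97M-V/def2-TZVP//B3LYP-D3(BJ)/def2-SVP in the gas phase that comes to 2.2 kcal/mol.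

And the shifts in the barrier? Keep the same sequence of levels, each set against the geometry's own. For the opening single point, going from B3LYP-D3(BJ)/def2-SVP to M06-2X/6-31G(d)//B3LYP-D3(BJ)/def2-SVP, in electronic energy in the gas phase, raises the barrier, counted from the reactant at its lowest located minimum, by 5.8 kcal/mol. For its partner, going from B3LYP-D3(BJ)/def2-SVP to M06-2X/def2-TZVP//B3LYP-D3(BJ)/def2-SVP, in electronic energy in the gas phase, raises the barrier, counted from the reactant at its lowest located minimum, by 4.6 kcal/mol. Turning to the next functional, going from B3LYP-D3(BJ)/def2-SVP to ωB97X-D/def2-SVP//B3LYP-D3(BJ)/def2-SVP, in electronic energy in the gas phase, raises the barrier, counted from the reactant at its lowest located minimum, by 4.9 kcal/mol. With its second basis set, going from B3LYP-D3(BJ)/def2-SVP to ωB97X-D/def2-TZVP//B3LYP-D3(BJ)/def2-SVP, in electronic energy in the gas phase, raises the barrier, counted from the reactant at its lowest located minimum, by 5.1 kcal/mol. For the final single point, going from B3LYP-D3(BJ)/def2-SVP to ωB97M-V/def2-TZVP//B3LYP-D3(BJ)/def2-SVP, in electronic energy in the gas phase, raises the barrier, counted from the reactant at its lowest located minimum, by 3.6 kcal/mol.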